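`Cn1cncc1[C@@H](OCc1ccc(C#N)cc1)c1cc[c:8]([C:3]#N)[c:11](-[c:9]2[c:6]([CH:1]=[O:7])ccc[cH:10]2)[cH:4]1`

A: Start with the rings. A single carbon holds a methylimidazole ring, a benzyloxy arm ending in a cyanophenyl ring, and a central benzene ring. That central ring carries a cyano group on C8 and joins through the single bond C11-C9 to another benzene ring, which has a formyl group on C6.

`Cn1cncc1[C@@H](OCc1ccc(C#N)cc1)c1cc[c:8]([C:3]#N)[c:11](-[c:9]2[c:6]([CH:1]=[O:7])ccc[cH:10]2)[cH:4]1`

B: The moving part is C11-C9. No bond forms or breaks: this is a turn about the bond between two aromatic rings, through the plane.

A: What supplied the numbers for this turn?

B: OrbMol v2, a neural network potential, gave the geometries and energies.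

A: Which groups stand around the moving bond?

B: Around C11-C9, C6 bears an acyl carbon, C10 bears a hydrogen, C8 bears a cyano group and C4 bears a hydrogen. Going through the plane brings C8 past C10 and C4 past C6.

A: Was any other route through the plane considered?

B: A second flat form, C8 beside C6, was left out.

A: The forecaster, given only the drawing and the motion, read a biaryl with one ortho group on each ring and pictured the rings well twisted at the start, somewhat short of perpendicular, as some conjugation survived and both groups were slim or flat. This passage looked the easier of the planar routes to the forecaster, with the cyano meeting the hydrogen on C10, the formyl meeting the hydrogen on C4, and no group set against another group. The cyano seemed a thin rod whose carbon C3 pressed only moderately and could bend away in the plane. The formyl looked wider in the plane, but the forecaster reasoned that it could turn out of conjugation with its ring or lean O7 towards H4 in a mild attractive contact. The forecaster also allowed for a stretch in C11-C9 and an outward splay of the ring angles, with regained conjugation between the rings paying back a little of the cost. The barrier therefore seemed likely to be modest, below that of a biaryl with methyl groups in those places.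

B: What did the calculation find for the geometry?

A: The twist about C11-C9 reads 3° at the transition state, against about 55° in the first minimum and about 55° in the second minimum. For the twist at the start the guess, 55°, equals what was computed. The torsion angle C8-C11-C9-C6 measures 175° at the transition state.

B: What happens at the ring junction?

A: C11-C9 is 1.49 Å in the first minimum, 1.50 Å at the transition state and 1.49 Å in the second minimum. In the first minimum the angle C8-C11-C9 is 123°, at the transition state 125°, in the second minimum 122°.

B: And at the contacts?

A: Where C8 passes C10, C3···H10 closes to 2.11 Å at the transition state. Where C4 passes C6, the nearest approach is H4···H1 at 1.94 Å. C6-C1 turns as well on the way.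

B: What about the energy?

A: The zero is the starting minimum, the scale gas-phase electronic energy. The calculation gives a 15.3 kcal/mol barrier. Only one starting conformer was followed. The end lies 2.1 kcal/mol above the start, and the profile gives a return barrier of 13.2 kcal/mol.

B: How did the forecast fare on the barrier?

A: For the barrier the guess was 7.5 kcal/mol, 7.8 kcal/mol too low. The potential's training target was ωB97M-V/def2-TZVPD, which it reproduces approximately.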